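`CC1(C)C[CH-:7][C:5](=[CH2:3])[N+:4]1(C)C`

Look at the nitrogen N4 in this step and you see two methyl groups on it, and next to it in the ring a carbon with two methyl groups of its own: `CC1(C)C[CH-:7][C:5](=[CH2:3])[N+:4]1(C)C>>CC(C)(C[CH:7]=[C:5]=[CH2:3])[N:4](C)C`. Sorted by what happens to the bonds, this step stands with steps that start from one molecule, from a public data set, recomputed alike, in which likewise a carbon-nitrogen bond breaks and a carbon-carbon single bond becomes a double bond. Membership goes by the changing bonds and by which of them share an atom, not by what else the molecule bears; the largest member has 10 non-hydrogen atoms.

What are you looking at on the left? A five-membered ring, neutral overall, with two formal charges in it. N4 carries the positive charge and has four carbon neighbours: its two methyl groups, the ring carbon with the methyl pair, and C5. C5 bears no hydrogen; its three neighbours are N4, C7 and the exocyclic methylene carbon C3, which is tied to it by a double bond. C7 carries the negative charge and one hydrogen, and a ring methylene group links it onward to the carbon with the methyl pair. N4 and C7, the two charged atoms, are both bonded to C5.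

Which bond has to go? N4-C5 breaks, and the ring opens to a chain. C7-C5 rises to a double bond. What do you have on the right? An open chain that ends in an allene: C5 now stands between two double bonds, one to C3 and one to C7, and has just those two neighbours. N4 is a neutral tertiary amine nitrogen with three carbon neighbours, and C7 bears no charge.

Geometries from B3LYP-D3(BJ)/def2-SVP; on them electronic energies in the gas phase, barriers from the minimum at the reactant end of the path. From B3LYP-D3(BJ)/def2-SVP to ωB97M-V/def2-TZVP this step's barrier goes from 1.8 kcal/mol to 3.4 kcal/mol: by +1.6 kcal/mol. That move has a median of +2.2 kcal/mol in its class (87 steps computed alike) and runs from +0.6 kcal/mol to +4.3 kcal/mol in eight of ten: this step lies inside that span. For a next step computed alike expect the barrier at ωB97M-V/def2-TZVP within 2.1 kcal/mol of its barrier at B3LYP-D3(BJ)/def2-SVP plus the class's median: in the class itself that held for eight of ten or more of the steps. With nothing added this step's barriers at B3LYP-D3(BJ)/def2-SVP and at ωB97M-V/def2-TZVP lie 1.6 kcal/mol apart; with the median added the sum reads 4.0 kcal/mol and misses by 0.6 kcal/mol: within the allowance. The 87 steps counted include this step.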